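Question: which bonds change in the step `C#C[C:6](=[O:7])[NH:2][C:3](C)(C)[CH2:10][OH:9]>>C#C[C:6]1([OH:7])[NH:2][C:3]1(C)C.[O:9]=[CH2:10]`, and what margin belongs with its barrier?

The reactant `C#C[C:6](=[O:7])[NH:2][C:3](C)(C)[CH2:10][OH:9]` is an amide. Its carbonyl carbon C6 carries the carbonyl oxygen O7, the amide nitrogen N2 and an ethynyl group. N2 links C6 to C3, a carbon that carries two methyl groups and the methylene carbon C10. C10 bears the hydroxyl oxygen O9, and O9 bears H9. This step is classed by the bonds that change in it: a carbon-carbon bond forms, a hydrogen-oxygen bond forms, a carbon-carbon bond breaks, a hydrogen-oxygen bond breaks, a carbon-oxygen single bond becomes a double bond and a carbon-oxygen double bond becomes a single bond; the other members are steps that start from one molecule, taken from two public data sets and computed anew, that share this pattern. For the class it counts which bonds change and which of them share an atom, nothing else in the molecule; no member has more than 10 non-hydrogen atoms.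

Seven named atoms take part: N2, C3, C6, O7, H9, O9 and C10. The carbon-carbon bond that breaks is C3-C10, between the carbon with the two methyl groups and the methylene carbon. The carbon-carbon bond that forms is C3-C6, and it joins the two carbons that are both bonded to N2. At the oxygen atoms, O9-H9 breaks and O7-H9 forms. C10-O9 rises to a double bond, and C6-O7 drops to a single bond. At the saddle point six of the seven named atoms form a ring, and the other lies outside it.

One molecule gives two. One product is `[CH2:10]=[O:9]`, formaldehyde, built on C10 and O9. The other is `C#C[C:6]1([OH:7])[NH:2][C:3]1(C)C`. New in it is a three-membered ring of N2, C3 and C6. C6 now bears the hydroxyl group of O7 and the former H9 beside its ethynyl group, and C3 bears its two methyl groups.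

In this class one molecule passes through the saddle point; level, geometries and harmonic frequencies: B3LYP-D3(BJ)/def2-SVP; an ideal gas, 298.15 K, 1 atm; barriers count from the minimum at the reactant end of the path. Three terms lead from the electronic barrier to the free energy of activation: zero-point energy, thermal enthalpy, and minus the temperature times the entropy, each as a change. A correction of -4.6 kcal/mol leads from this step's barrier of 79.5 kcal/mol in electronic energy to 74.9 kcal/mol in free energy. 162 steps counted for the class: a median correction of -2.6 kcal/mol, four in five between -4.0 kcal/mol and -1.5 kcal/mol; this step's correction lies under that range. Taking 2.6 kcal/mol off the electronic barrier of each of these steps gave the one in free energy to within 1.4 kcal/mol in at least four cases in five: the margin to keep. Tried on this step: 79.5 kcal/mol with 2.6 kcal/mol taken off comes to 76.9 kcal/mol; the calculation gives 74.9 kcal/mol: 2.0 kcal/mol off, outside the margin.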